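A: The forecaster had the drawn step in view: `CC(=O)[C:5]1=[CH:1][C@:2]2(c3ccccc3)[CH:9]=[CH:7][C@H:6]1[C:8](=O)[O:4]2>>O=[C:8]=[O:4].CC(=O)[c:5]1[cH:6][cH:7][cH:9][c:2](-c2ccccc2)[cH:1]1`. It also saw the bonds that change, the level and the medium; it saw no number of the calculation.

B: What kind of step is this?

A: The step drawn here, read from left to right, is a retro-Diels-Alder loss of carbon dioxide from the bicyclic adduct of a 2-pyrone and an alkyne.

B: Then read the drawing for me, atom by atom.

A: C2 carries the phenyl group and is bonded to O4, C1 and C9. C6 carries a hydrogen and is bonded to C5, C7 and C8. C5 carries the acetyl group. A bridge of C8 and O4 spans C6 and C2, with a carbonyl oxygen on C8. The six-membered ring of C1, C2, C9, C7, C6 and C5 holds the double bonds C5-C1 and C7-C9. Breaking C6-C8 and C2-O4 frees the bridge as carbon dioxide and leaves that ring as a benzene ring.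

B: What did the forecaster build on that?

A: The forecaster reasoned that going from this bicycle to a benzene ring and carbon dioxide would have a very large driving force. It expected an early transition state because the driving force would be so large. It reasoned that the two bonds would stretch only part of the way toward separation.

B: And the height of the barrier?

A: The forecaster judged that the loss of carbon dioxide would be accessible by heating, and it reasoned that forming the benzene ring would lower the barrier. It guessed one figure for the enthalpy of activation.

B: Did it commit to lengths as well?

A: The forecaster guessed a length for each breaking bond, and it expected the carbon-carbon bond to be the shorter of the two.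

B: Let us have the calculation, energies to begin with.

A: The level is ωB97M-V/def2-TZVP//B3LYP-D3(BJ)/def2-SVP in the gas phase and the energies are given in enthalpy, unless something else is named; a barrier is counted from the reactant at its lowest located minimum. For the whole step the calculation gives a reaction energy of -44.5 kcal/mol in enthalpy between the separate, relaxed molecules of the two sides at ωB97M-V/def2-TZVP//B3LYP-D3(BJ)/def2-SVP in the gas phase.

B: How high is the climb to the saddle point?

A: The path has a barrier of 15.8 kcal/mol in enthalpy above the reactant at its lowest located minimum at ωB97M-V/def2-TZVP//B3LYP-D3(BJ)/def2-SVP in the gas phase. The blind forecast of 27.0 kcal/mol for the barrier in enthalpy above the reactant at its lowest located minimum at ωB97M-V/def2-TZVP//B3LYP-D3(BJ)/def2-SVP in the gas phase came out 11.2 kcal/mol too high.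

B: Now the geometry, carbon-carbon bond to begin with.

A: The optimised structures have C6-C8 at 1.55 Å at the reactant end of the path and C6-C8 at 1.66 Å at the transition state. The forecast of 2.12 Å for C6-C8 came out 0.46 Å too long.

B: And the carbon-oxygen bond?

A: Here the structures have C2-O4 at 1.47 Å at the reactant end of the path and C2-O4 at 1.91 Å at the transition state. The forecast of 2.25 Å for C2-O4 came out 0.34 Å too long.

B: What do the bond orders add?

A: The bond orders are of Wiberg's kind, in the IAO basis and the charges are IAO charges, at B3LYP-D3(BJ)/def2-SVP. The path runs in one stage. The saddle point has a C6-C8 bond order of 0.74 at the transition state and a C2-O4 bond order of 0.46.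

B: What about the ring and the bridge at that point?

A: The drawn double bonds of the ring stand at a C7-C9 bond order of 1.76 and a C5-C1 bond order of 1.69. Around C6 the ring has a C6-C7 bond order of 1.07 and a C6-C5 bond order of 1.04. Around C2 it has a C9-C2 bond order of 1.11 and a C2-C1 bond order of 1.10. The departing bridge has an O4-C8 bond order of 1.34.

B: Is there anything on the charge of the bridge oxygen?

A: O4 carries -0.34 e on O4 at the reactant end of the path and -0.41 e on O4 at the transition state.

B: Where does that place the saddle point on the way from reactant to products?

A: C6-C8 has made 19% of its change in bond order, and C2-O4 has made 47% of its change in bond order. C2-O4 is further along than C6-C8 at the transition state. The two breaking bonds have made 33% of their change in bond order on average at the transition state. The blind forecast that the transition state would be early holds: this is an early transition state.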